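Notes to self on this hydrogen shift, starting from the drawing. The reactant is `C=C/C=C\[C@@H](C)C(F)(F)F`, with labels `C[C@@H:8](C(F)(F)F)/[CH:7]=[CH:3]\[CH:5]=[CH2:6]`. C8 is the saturated carbon. It carries a methyl group, a trifluoromethyl group, the hydrogen H8 and the link to C7. From C7 the chain runs through C3 and C5 to the terminal methylene carbon C6. Drawn double bonds sit at C7-C3 and at C5-C6, and the C7-C3 double bond is drawn cis. The product is `C/C=C\C=C(\C)C(F)(F)F`.

What has to happen, read off the two drawings. H8-C8 breaks. H8-C6 forms, which turns C6 into a methyl carbon. C8-C7 rises to a double bond, and C3-C5 rises to a double bond. C7-C3 drops to a single bond, and C5-C6 drops to a single bond. The methyl group and the trifluoromethyl group end up on an alkene carbon.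

Now what one would say from the structures alone. The forecaster reasoned that the cis double bond would let C8, the chain and H8 close into a cyclic arrangement. It reasoned that a shift of this kind should pass through a single transition state, with the hydrogen shared between the two end carbons. The forecaster thought that no charge would build up that a group could stabilise into a well, so no intermediate was expected. The loss of the old bond to hydrogen and the making of the new one were expected to be coupled and to move together. The forecaster judged that the saddle would be set by the hydrogen in mid-transfer, so its position was guessed as central. For the height, the forecaster argued that the hydrogen would have to bridge a long gap. It thought the trifluoromethyl group on C8 should make H8 harder to release, and it expected the driving force to offset part of that.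

Conventions before any number: what follows is electronic energy at B3LYP-D3(BJ)/def2-SVP in the gas phase wherever nothing else is named, with each barrier counted from the minimum at the reactant end of the path. Also, by bond order is meant the Wiberg bond order in the IAO basis.

Walking the path from the reactant end, the thing to watch is where H8 stands relative to its two carbons. On the reactant side, 24% into the stretch of the path in which the bonds change, the electronic energy at B3LYP-D3(BJ)/def2-SVP in the gas phase stands at 21.4 kcal/mol above the minimum at the reactant end of the path; H8-C6 is 1.83 Å long (bond order 0.10), H8-C8 is 1.12 Å long (0.81).

Next question: how high is the top? The path's own summit is a 35.1 kcal/mol barrier in electronic energy above the minimum at the reactant end of the path at B3LYP-D3(BJ)/def2-SVP in the gas phase. The second level, on the same geometry, gives a 39.9 kcal/mol barrier in electronic energy above the minimum at the reactant end of the path at ωB97M-V/def2-TZVP//B3LYP-D3(BJ)/def2-SVP in the gas phase. On the height, the blind forecast of 33.0 kcal/mol for the barrier in electronic energy above the minimum at the reactant end of the path at B3LYP-D3(BJ)/def2-SVP in the gas phase lies 2.1 kcal/mol under the calculated value.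

Where does that top lie among the bond changes? The blind forecast that the transition state would be central holds: judged by how far the bond changes have come, the transition state is central.

Past the top, look at the same two distances to H8 again: 76% into the stretch of the path in which the bonds change, the electronic energy at B3LYP-D3(BJ)/def2-SVP in the gas phase stands at 25.9 kcal/mol above the minimum at the reactant end of the path; H8-C6 is 1.13 Å long (bond order 0.83), H8-C8 is 1.84 Å long (0.11).

Are there any stops along the way? As to the profile, the blind forecast that the path would run in one stage holds: the path runs in one stage.

Remaining item, the sequence of the two bonds to H8: the forecast that the two bonds would change together along the path is left without a verdict here.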